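I have one step in front of me: `C=[CH:2][C:8](=O)/[CH:4]=[C:1](\C)O>>C=[CH:2][C:1](C)(O)[CH:4]=[C:8]=O`.

The forecaster thought of a vinyl group moving along a three-carbon chain. I read the drawing for myself now. C8 carries the carbonyl oxygen. C8 also carries the vinyl group through C2. C4 links C8 to C1. C1 bears the methyl group and the hydroxyl group, and C1 is joined to C4 by a double bond. That is the reactant. In the product, C2 is bonded to C1. C1 then has four neighbours: C2, C4, the methyl carbon and the hydroxyl oxygen. C8 keeps its oxygen and loses the vinyl group.

I commit to the list of changes. C1-C2 forms. C8-C2 breaks. C8-C4 rises to a double bond. C1-C4 drops to a single bond. At the transition state the reacting atoms form a ring of four atoms: C1, C4, C8 and C2. That is the whole change I have to follow.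

Back to the forecaster. It reasoned that C2 has to bridge C8 and C1 in a four-center migration. It argued that a carbon shift of this kind should be strongly disfavored by its orbitals. It reasoned that the step must also pay for partial loss of the carbonyl and enol conjugation. The forecaster expected the product side to lie uphill. A ketone and enol pair would be traded for a ketene and a tertiary alcohol. The forecaster concluded that such a step should have a late transition state. It guessed a figure for the barrier from those costs. The forecaster reasoned that the new bond should be well developed at that point. It expected the forming C1-C2 bond to be shorter than the breaking C8-C2 bond. It guessed a length for each of the two.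

Now I turn to the calculation, and I start with the energy. The level is ωB97M-V/def2-TZVP//B3LYP-D3(BJ)/def2-SVP in the gas phase and the energies are given in electronic energy, unless something else is named; a barrier is counted from the minimum at the reactant end of the path. How high is the saddle point? The barrier in electronic energy above the minimum at the reactant end of the path in the gas phase, always with the saddle point and the minima on both sides as optimised at B3LYP-D3(BJ)/def2-SVP, comes to 62.2 kcal/mol at B3LYP-D3(BJ)/def2-SVP, 65.6 kcal/mol at M06-2X/def2-TZVP and 64.5 kcal/mol at ωB97M-V/def2-TZVP. The blind forecast of 42.0 kcal/mol for the barrier in electronic energy above the minimum at the reactant end of the path at ωB97M-V/def2-TZVP//B3LYP-D3(BJ)/def2-SVP in the gas phase lies 22.5 kcal/mol under the calculated value.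

I still need the energy of the whole step. Across it the calculation has a reaction energy of 7.5 kcal/mol in electronic energy between the minima at the two ends of the path at ωB97M-V/def2-TZVP//B3LYP-D3(BJ)/def2-SVP in the gas phase. What form does the path take? The path runs in one stage.

Now the geometry, one bond at a time. Take the new bond. The optimised structure on the product side has C1-C2 measuring 1.52 Å at the product end of the path. The saddle point shows C1-C2 measuring 1.98 Å at the transition state. The forecast of 2.05 Å for C1-C2 is 0.07 Å longer than the calculated value and counts as a hit.

Now the bond that breaks. It starts as C8-C2 measuring 1.50 Å at the reactant end of the path. Next comes C8-C2 measuring 1.76 Å at the transition state. The forecast of 2.20 Å for C8-C2 is 0.44 Å longer than the calculated value. Set side by side, C1-C2 at the transition state, 1.98 Å, is longer than C8-C2, 1.76 Å. The forecast that C1-C2 would be the shorter of the two does not hold.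

Lengths are one view. I want the electrons as well. Charges are IAO charges and bond orders are Wiberg bond orders in the IAO basis, at B3LYP-D3(BJ)/def2-SVP.

I set each atom beside itself. On the carbon that migrates I note -0.17 e on C2 at the reactant end of the path and -0.22 e on C2 at the transition state. On the carbonyl carbon I note 0.35 e on C8 at the reactant end of the path and 0.35 e on C8 at the transition state. On the carbon bearing the hydroxyl group I note 0.26 e on C1 at the reactant end of the path and 0.34 e on C1 at the transition state.

Now the bonds by order. The saddle point shows a C1-C2 bond order of 0.45 and a C8-C2 bond order of 0.60. The two bonds of the chain stand beside them with a C8-C4 bond order of 1.45 and a C1-C4 bond order of 1.11.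

How far have the forming and the breaking bond come? C1-C2 has made 46% of its change in bond order. C8-C2 has made 41% of its change in bond order. The two forming and breaking bonds have made 43% of their change in bond order on average, and I add a synchronicity of 0.94 at the transition state. As to the look of the saddle point, the blind forecast that the transition state would be late does not hold: this is a central transition state.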